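`O=[C:8]1[CH2:6][CH:7]=[CH:3][C@H:9](C2CCCC2)[O:1]1>>O=[C:8]=[O:1].C1CCC(/[CH:9]=[CH:3]\[CH:7]=[CH2:6])C1`

`O=[C:8]1[CH2:6][CH:7]=[CH:3][C@H:9](C2CCC2)[O:1]1>>O=[C:8]=[O:1].C1CC(/[CH:9]=[CH:3]\[CH:7]=[CH2:6])C1`

The two reactions drawn here belong to one class: read from left to right, each is a retro-hetero-Diels-Alder loss of carbon dioxide from a 3,6-dihydro-2-pyranone to a diene.

The single change between the two structures is the group on C9: the cyclopentyl member carries a cyclopentyl ring there, and the cyclobutyl member a cyclobutyl ring. Each reactant is a six-membered lactone whose ring runs from O1 through C8, C6, C7, C3 and C9 back to O1. C8 is the carbonyl carbon and bears an oxygen outside the ring, C6 is a methylene, C7 and C3 share the ring's carbon-carbon double bond, and C9 bears one hydrogen and the varied group. In both members, two ring bonds break, C6-C8 and C9-O1, and no new link between atoms forms. C6-C7 and C3-C9 each rise to a double bond, O1-C8 rises to a double bond, and C7-C3 drops to a single bond. The varied group is attached directly to C9, a reacting atom at one end of a breaking bond. The products are carbon dioxide, built from C8, O1 and the carbonyl oxygen, and a diene with the chain C6, C7, C3, C9, which ends in a methylene at C6 and bears the varied group at C9.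

Each structure is optimised at B3LYP-D3(BJ)/def2-SVP, and the harmonic frequencies are computed on it at the same level; no lower barrier is named where the two lie within 1.0 kcal/mol; the level B3LYP-D3(BJ)/def2-SVP and the gas phase hold for every barrier here; both members' barriers are counted from the reactant at its lowest located minimum; the free energies are for 298.15 K, each molecule taken as an ideal gas at 1 atm.

In electronic energy, the cyclopentyl member has a barrier of 43.4 kcal/mol and the cyclobutyl member one of 41.7 kcal/mol: the cyclobutyl member has the lower one, by 1.7 kcal/mol.

In free energy the barrier is 40.4 kcal/mol for the cyclopentyl member and 39.7 kcal/mol for the cyclobutyl member; the gap, 0.7 kcal/mol, is too close to call.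

With the change of the kind of energy the cyclopentyl member's barrier moves by -3.0 kcal/mol and the cyclobutyl member's by -2.0 kcal/mol: the gap (the cyclobutyl member's barrier less the cyclopentyl member's) goes from -1.7 kcal/mol to -0.7 kcal/mol and so moves by 1.0 kcal/mol.

Among 387 counted pairs that 306 reactions of the class form, a gap moves by 0.5 kcal/mol in the median where a barrier moves by 2.1 kcal/mol (sizes alone), and by 1.1 kcal/mol or less in eight pairs of ten; among the 267 pairs with a called gap in electronic energy the order is the same in free energy for 242, the other way round for 1 and too close to call for 24; this pair is one of those counted.

Where a further pair of the class comes in, the gap in electronic energy stands for the gap in free energy, give or take 1.1 kcal/mol in eight cases of ten; against a gap's 0.5 kcal/mol, a barrier's own median move is 2.1 kcal/mol: twice as much or more; what is counted is how the change of the kind of energy carries through a pair, not the error of the harmonic treatment.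

Here the gap moves by 1.0 kcal/mol and so lies within the 1.1 kcal/mol that eight of ten keep; the cyclobutyl member has the lower barrier in electronic energy; in free energy the two are too close to call.

How often such an estimate holds was counted on some computed cases of the class; for further cases it may hold less often.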